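`Brc1cc[c:10]2c(c1)[c:2]([C:9](=[O:1])[O-:7])[n:5][o:3]2`

The reactant joins a benzene ring, which carries a bromine atom, to a five-membered ring that holds a nitrogen atom and an oxygen atom side by side. The carboxylate group stands on C2, next to N5: its carbon C9 carries O1 and O7, and the formal negative charge is drawn on O7. N5 is bonded to O3, and O3 to C10 of the benzene ring. The reaction as drawn is `Brc1cc[c:10]2c(c1)[c:2]([C:9](=[O:1])[O-:7])[n:5][o:3]2>>[O:1]=[C:9]=[O:7].Brc1cc[c:10]([O-:3])c([C:2]#[N:5])c1`. As drawn, from left to right, this step is a Kemp decarboxylation, in which a 1,2-benzisoxazole-3-carboxylate loses carbon dioxide as the N-O bond breaks, drawn as one step.

As drawn, two bonds break: C9-C2, which ties the carboxylate group to the ring, and N5-O3, the link between the two ring heteroatoms. On the right of the arrow, C9 stands with O1 and O7 in carbon dioxide, C2 and N5 are joined by a triple bond in a cyano group, and the formal negative charge is drawn on O3, which stays bonded to C10. The bromine atom stays on the benzene ring. Three things are open: where the transition state lies, how far the breaking bonds have come there, and whether they change together or one after the other.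

Energies are given in electronic energy at B3LYP-D3(BJ)/ma-def2-SVP (with p functions on hydrogen) in a conductor-like polarizable continuum model of acetonitrile and a barrier is counted from the minimum at the reactant end of the path, unless something else is named; the geometries were optimised in that medium too. By bond order is meant the Wiberg bond order in the IAO basis, by charge the IAO charge. In the calculation, the two distances to watch are C9-C2 and N5-O3: the point at 26% of the stretch of the path in which the bonds change has an electronic energy at B3LYP-D3(BJ)/ma-def2-SVP (with p functions on hydrogen) in a conductor-like polarizable continuum model of acetonitrile of 13.3 kcal/mol above the minimum at the reactant end of the path, with 1.62 Å for C9-C2 (bond order 0.78), 1.76 Å for N5-O3 (0.75).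

Where along the path does the transition state lie? The transition state comes at 55% of the stretch of the path in which the bonds change. The calculation gives this saddle point a barrier that comes to 20.3 kcal/mol in electronic energy above the minimum at the reactant end of the path at B3LYP-D3(BJ)/ma-def2-SVP (with p functions on hydrogen) in a conductor-like polarizable continuum model of acetonitrile. Beside it stands a barrier that comes to 28.0 kcal/mol in electronic energy above the minimum at the reactant end of the path at ωB97M-V/def2-TZVP//B3LYP-D3(BJ)/ma-def2-SVP (with p functions on hydrogen) in a conductor-like polarizable continuum model of acetonitrile.

How far have the two breaking bonds come at that point? Early or late is judged here by the bond orders: on average the two breaking bonds have come 56% of their way at the transition state (early under 40%, late over 60%), which makes it central; the place on the way, in per cent of the stretch, is a second measure. And which of the two stands further along at the transition state? N5-O3 is further along than C9-C2 at the transition state. Do the two bonds change together or one after the other? Along the path C9-C2 lags behind N5-O3. How far along the path has each bond made half of its change? N5-O3 has made half of its change by 43% of the stretch of the path in which the bonds change, and C9-C2 has made half of its change by 59% of that stretch. The path runs in one stage.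

Then the bonds C9-C2 and N5-O3 come up once more: the point at 75% of the stretch of the path in which the bonds change has an electronic energy at B3LYP-D3(BJ)/ma-def2-SVP (with p functions on hydrogen) in a conductor-like polarizable continuum model of acetonitrile of 15.9 kcal/mol above the minimum at the reactant end of the path, with 2.02 Å for C9-C2 (bond order 0.24), 2.29 Å for N5-O3 (0.15). At 75% of that stretch the path is not yet at its end: the energy there lies 40.0 kcal/mol above the minimum at the product end of the path. The step has a reaction energy that comes to -24.1 kcal/mol in electronic energy between the minima at the two ends of the path at B3LYP-D3(BJ)/ma-def2-SVP (with p functions on hydrogen) in a conductor-like polarizable continuum model of acetonitrile.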